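`COC(=O)[C:3]#[N+:6][S-:1].O=C(c1ccco1)[CH:5]=[CH2:2]`

Study notes on one step, kept for rereading later.

On the left-hand molecule, C3 carries a methyl ester group and is triple-bonded to N6, and S1 hangs on N6 at the end of the chain. As drawn, N6 has the formal plus charge and S1 the formal minus charge. On the other molecule, C5 carries a carbonyl group whose carbon also holds a furan ring, and C2 is the methylene end of the double bond C2-C5. So the ester group sits on one end of the three-atom chain, and the ketone sits on one end of the double bond.

Written out, the step is `COC(=O)[C:3]#[N+:6][S-:1].O=C(c1ccco1)[CH:5]=[CH2:2]>>COC(=O)[C:3]1=[N:6][S:1][C@@H:5](C(=O)c2ccco2)[CH2:2]1`

Reading across the arrow: C3-C2 forms and S1-C5 forms, so two bonds form. C2-C5 drops to a single bond. C3-N6 is drawn triple on the left and double on the right. The product as drawn holds a five-membered ring. Going round it, the atoms are C3, N6, S1, C5 and C2. In the product, S1 is bonded to N6 and C5, and C2 is bonded to C3 and C5. The ester group stays on C3, and the ketone stays on C5.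

The step drawn here, read from left to right, is a 1,3-dipolar cycloaddition of a nitrile sulfide to an alkene.

Several things are open. Where along the path does the transition state lie? How high is the barrier? Do C3-C2 and S1-C5 change together, or one after the other? And how much energy does the whole step release?

Conventions for everything below: energies are given in electronic energy at B3LYP-D3(BJ)/def2-SVP in the gas phase, unless something else is named, and a barrier is counted from the complex of the two partners. Also, by bond order is meant the Wiberg bond order in the IAO basis.

The place to begin is the pair of gaps between the atoms that end up bonded, C3 with C2 and S1 with C5.

At 3% of the stretch of the path in which the bonds change the electronic energy at B3LYP-D3(BJ)/def2-SVP in the gas phase is 6.4 kcal/mol above the complex of the two partners, with C3-C2 at 2.66 Å (bond order 0.06), S1-C5 at 3.13 Å (0.05).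

Next comes the top of the climb, and the place of the saddle point on the path.

The transition state comes at 29% of the stretch of the path in which the bonds change. Judged by how far the bond changes have come, the transition state is early.

For the height of that saddle point, the calculation has a barrier in electronic energy above the complex of the two partners at B3LYP-D3(BJ)/def2-SVP in the gas phase that comes to 8.9 kcal/mol. Beside it stands a barrier in electronic energy above the complex of the two partners at ωB97M-V/def2-TZVP//B3LYP-D3(BJ)/def2-SVP in the gas phase that comes to 10.8 kcal/mol.

Now the question of timing, with each new bond taken by itself. At what place on the path does each one reach the middle of its change?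

C3-C2 reaches half of its change at 43% of the stretch of the path in which the bonds change. S1-C5 reaches half of its change at 56% of that stretch. Along the path the bonds change in one stage.

The remaining place to look at lies near the close of the stretch, with the same two pairs of atoms in view.

At 97% of the stretch of the path in which the bonds change the electronic energy at B3LYP-D3(BJ)/def2-SVP in the gas phase is 30.4 kcal/mol below the complex of the two partners, with C3-C2 at 1.53 Å (bond order 0.98), S1-C5 at 2.12 Å (0.81). At 97% of that stretch the path is not yet at its end: the energy there lies 6.8 kcal/mol above the minimum at the product end of the path. The step as a whole comes out with a -37.2 kcal/mol reaction energy in electronic energy between the minima at the two ends of the path at B3LYP-D3(BJ)/def2-SVP in the gas phase. For steps of this kind the more reliable ωB97M-V/def2-TZVP puts the reaction energy about 10 kcal/mol lower than B3LYP-D3(BJ)/def2-SVP does, which would make it about -47 kcal/mol for this step.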